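I start at the reactant end, with every bond still as drawn. One partner is `[H]/[N:1]=[CH:9]/[C:5](C)=[NH+:7]\[CH2-:4]`. It is a chain of five reacting atoms: N1, C9, C5, N7, C4. N1 is an imine nitrogen that carries one hydrogen. C5 bears a methyl group. N7 has the formal positive charge, and the methylene end C4 has the formal negative one. The other partner is `O[CH3:3]`, methanol. Its carbon is C3, and H3 is one of the hydrogens on that carbon. The hydroxyl group stays on C3 throughout.

Now the product, `C/[C:5](=[CH:9]/[NH2:1])[NH:7][CH2:4][CH2:3]O`. I compare it with the start, bond by bond. C3-C4 forms. N1-H3 forms. C3-H3 breaks. So methanol hands its carbon to one end of the chain and a hydrogen to the other end. Inside the chain the drawing shifts as well. N1-C9 drops to a single bond. C5-C9 rises to a double bond. C5-N7 drops to a single bond, and the formal charges are gone.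

I count the atoms that take part: N1, C9, C5, N7, C4, C3, H3. The reacting atoms form a ring of seven at the transition state.

That leaves my questions. Where do the atoms stand at the start of the stretch in which the bonds change? Where on that stretch does the transition state lie? How high is it? Do the bonds change in one go or in separate phases?

I need conventions for what comes next. For the bonds and the atoms, the bond orders are of Wiberg's kind, in the IAO basis and the charges are IAO charges. For the energies, energies are given in electronic energy at B3LYP-D3(BJ)/def2-SVP in the gas phase, unless something else is named, and a barrier is counted from the complex of the two partners.

I look at the two ends of methanol, at the gap between C3 and C4, at the gap between N1 and H3, and at the bond that still holds H3. In the calculation, 3% into the stretch of the path in which the bonds change, the electronic energy at B3LYP-D3(BJ)/def2-SVP in the gas phase stands at 27.2 kcal/mol above the complex of the two partners; C3-C4 is 2.57 Å long (bond order 0.04), N1-H3 is 2.05 Å long (0.04), C3-H3 is 1.10 Å long (0.87).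

Next I want the top of the path. I keep my eye on the same three contacts, and on H3 above all, which sits between C3 and N1. On the computed path, the transition state comes at 35% of the stretch of the path in which the bonds change. At that place, 35% into the stretch of the path in which the bonds change, the electronic energy at B3LYP-D3(BJ)/def2-SVP in the gas phase stands at 43.1 kcal/mol above the complex of the two partners; C3-C4 is 2.33 Å long (bond order 0.26), N1-H3 is 1.43 Å long (0.37), C3-H3 is 1.33 Å long (0.50).

Where does that put the saddle point between the two ends? Judged by how far the bond changes have come, the transition state is early.

Now the question of phases. Along the path the bonds change in one stage.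

The height remains. The climb comes out as a 43.1 kcal/mol barrier in electronic energy above the complex of the two partners at B3LYP-D3(BJ)/def2-SVP in the gas phase. On the same geometries, the second method yields a 41.7 kcal/mol barrier in electronic energy above the complex of the two partners at ωB97M-V/def2-TZVP//B3LYP-D3(BJ)/def2-SVP in the gas phase.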